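Problem. For the rearrangement `[H]/N=[C:9]1\[N:3]([C:7](=O)O)[CH2:5]1>>N=[C:9]=[N:3][CH2:5][C:7](=O)O`, how high is the barrier, and what are the C5-C9, C7-N3 and C5-C7 distances at the transition state? On the convention of the answer: energies are given in electronic energy at B3LYP-D3/TZVP in the gas phase, unless something else is named, and a barrier is counted from the reactant as the data set optimised it on its own. The energies are the RGD1 data set's own, at B3LYP-D3/TZVP; the set assigned the saddle point to this reaction with a trained classifier and reports no path followed from it at a DFT level; bond orders and charges are ours, at B3LYP-D3(BJ)/def2-SVP on the data set's geometries. The data set lists this step in the opposite direction: the side told here as the reactant is the one that it lists as the product, and the barrier told here is counted from the data set's own energies of the saddle point and of that side.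

Solution. Read the reactant `[H]/N=[C:9]1\[N:3]([C:7](=O)O)[CH2:5]1` as drawn. It holds a ring of three atoms, N3, C5 and C9. The ring carbon C9 carries an imine nitrogen outside the ring, C5 is a methylene group, and N3 carries the carboxylic acid carbon C7. Now read the product `N=[C:9]=[N:3][CH2:5][C:7](=O)O`. The small ring is gone and the atoms stand in an open chain. C9 sits between two nitrogens with a double bond drawn to each, N3 is bonded to the methylene C5, and C5 holds the acid carbon C7.

Setting the two drawings side by side gives the list of changes. C5-C9 breaks, which opens the ring. C7-N3 breaks, so the acid group is lost from nitrogen. C5-C7 forms, so the acid group is bonded to the methylene carbon in the product. N3-C9 rises to a double bond. The bond between N3 and C5 is single in both drawings. The acid carbon thus exchanges one neighbour for the adjacent one, and the reacting atoms C5, C7, N3 and C9 form a ring of four atoms at the transition state.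

Three questions remain that the drawings leave open. Where does C7 stand between N3 and C5 at the saddle point? How far has the ring bond C5-C9 changed there, set against the two bonds to C7? And how high is the barrier?

On the position of C7, the calculation gives 1.52 Å for C5-C9 and 1.72 Å for C7-N3 and 1.73 Å for C5-C7 at the transition state.

For the second question a measure of bonding is needed: charges are IAO charges and bond orders are Wiberg bond orders in the IAO basis, at B3LYP-D3(BJ)/def2-SVP on the data set's geometries. For the two bonds to the acid carbon the calculation gives C7-N3 with a bond order of 0.52 at the transition state and C5-C7 with a bond order of 0.57. For the ring bond and its neighbour it gives C5-C9 with a bond order of 0.80 and N3-C9 with a bond order of 1.31. As shares of each bond's whole change: C7-N3 stands at 53% of its change in bond order, C5-C7 stands at 59% of its change in bond order, and C5-C9 stands at 17% of its change in bond order. Comparing the ring bond with each bond to C7: at the transition state, C7-N3 is further along than C5-C9, and at the transition state, C5-C9 is less advanced than C5-C7. Over all three, on average the three forming and breaking bonds stand at 43% of their change in bond order at the transition state, and this is a central transition state.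

What does it cost to reach this four-atom arrangement? The calculation gives a barrier of 65.3 kcal/mol in electronic energy at B3LYP-D3/TZVP in the gas phase (above the reactant as the data set optimised it on its own). How do the two sides compare in energy? The calculation gives a -26.9 kcal/mol reaction energy in electronic energy at B3LYP-D3/TZVP in the gas phase (between the molecules of the two sides, each as the data set optimised it on its own). For the way back it gives a reverse barrier in electronic energy at B3LYP-D3/TZVP in the gas phase (above the product as the data set optimised it on its own) that comes to 92.2 kcal/mol.

The answer: a barrier of 65.3 kcal/mol in electronic energy at B3LYP-D3/TZVP in the gas phase (above the reactant as the data set optimised it on its own); C5-C9 at 1.52 Å and C7-N3 at 1.72 Å and C5-C7 at 1.73 Å at the transition state.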